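`N#CC[C:2]1([F:9])[N:3]=[N:7]1>>N#CC[C:2][F:9].[N:3]#[N:7]`

`CC(C)(C)C[C:2]1(F)[N:3]=[N:7]1>>CC(C)(C)C[C:2]F.[N:3]#[N:7]`

Taken from left to right as drawn, the one reaction is a loss of dinitrogen from a diazirine to a carbene and so is the other.

Both members start from the same core: one molecule on the left-hand side, a three-membered ring of C2, N3 and N7 with a double bond between N3 and N7, and with a fluorine atom and a methylene carbon attached to C2. The right-hand side holds two molecules in each case: the carbene, whose C2 has two bonds left, to that fluorine and that methylene carbon, and dinitrogen, built from N3 and N7. C2-N3 and C2-N7 are gone on the right-hand side, and the ring with them. N3-N7 stands there as a triple bond. The one group changed hangs on the methylene carbon: a cyano group in the cyano member, a tert-butyl group in the tert-butyl member. On both sides of each reaction this group stands one carbon away from C2, with the methylene carbon between them.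

In the solvent model no structure is relaxed again: reactants and products stand as optimised in the gas phase; which member has the lower, that is the more negative, reaction energy is said only for differences above 1.0 kcal/mol; the reaction energies compared are electronic ones, from the single level B3LYP-D3(BJ)/def2-SVP; for both members the reaction energy is taken between the separate, relaxed molecules of the two sides, right-hand side less left-hand side. In the gas phase the reaction energy of the cyano member is 12.1 kcal/mol and that of the tert-butyl member 14.0 kcal/mol; the difference comes to 1.9 kcal/mol, and the lower value belongs to the cyano member. For the reaction energy in a conductor-like polarizable continuum model of acetonitrile the calculation returns 10.6 kcal/mol for the cyano member and 12.8 kcal/mol for the tert-butyl member; the difference comes to 2.2 kcal/mol, and the lower value belongs to the cyano member. The tert-butyl member's reaction energy less the cyano member's equals the energy of an exchange on paper, in which the tert-butyl member's reaction runs forwards and the cyano member's backwards. On going from the gas phase to the conductor-like model of acetonitrile the reaction energy of the cyano member shifts by -1.5 kcal/mol, the one of the tert-butyl member by -1.2 kcal/mol; the difference between the two changes by 0.3 kcal/mol, from +1.9 kcal/mol to +2.2 kcal/mol. The count for this class covers 75 pairs built from 57 reactions: the median sizes are 1.6 kcal/mol for the shift of a reaction energy and 0.3 kcal/mol for the change of a difference; in eight pairs out of ten the change stays at 0.5 kcal/mol or less; of 55 pairs with a lower member in the gas phase, that member is still the lower in the conductor-like model of acetonitrile in 53, the other one in none, and the call is too close in 2; this pair was itself counted. For a pair of the class that was not counted, take the difference in the conductor-like model of acetonitrile to be its value in the gas phase: within 0.5 kcal/mol of that value eight times out of ten; the lower member stays the lower in 53 of 55 pairs that can be ranked; for a single reaction energy the median shift is 1.6 kcal/mol, two times the difference's 0.3 kcal/mol or more; the 0.5 kcal/mol reflects how the differences scatter, not how accurate the continuum model is. For this pair the rule is off by 0.3 kcal/mol, a miss within the 0.5 kcal/mol that covers eight pairs in ten; and the cyano member keeps the lower reaction energy from the gas phase to the conductor-like model of acetonitrile.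

How often such an estimate holds was counted on some computed cases of the class; for further cases it may hold less often.

With the geometries unchanged, a better level, ωB97M-V/def2-TZVP, gives gas-phase reaction energies of +5.9 kcal/mol for the cyano member and +6.8 kcal/mol for the tert-butyl member. By those values the two reaction energies are too close to rank.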